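What did the forecaster have? Only the drawn structures, the list of bonds that change, the method and the question. No length, no energy, no bond order from any calculation. I start from the same place.

The reactant is `O=[C:5]=[C:3](O)[CH2:9][CH:7]=O`. The product is `O=[C:5]([CH:7]=O)[C:3](O)=[CH2:9]`. I read the labels. C7 is the formyl carbon. It hangs on the methylene carbon C9. C9 is joined to C3, which bears the hydroxy group. C3 is joined to C5, the ketene carbon. In the product C7 sits on C5. So C5-C7 forms and C7-C9 breaks. C7 moves from one end of the chain C9, C3, C5 to the other end. The reacting atoms C5, C3, C9 and C7 make a ring of four atoms at the saddle point.

Now the forecaster's line of thought. The forecaster pictured one motion in which C7 would keep contact with both C9 and C5. It reasoned that such a migration should cost something, since the chain would have to bring both ends within reach of C7. The forecaster thought that the formyl carbonyl could take up electron density on the migrating carbon. It thought that the hydroxy group on C3 would push density into the chain, and that this should ease the bridged arrangement. The forecaster judged that the ketene should lie high in energy, so it expected energy to be released. From all this it guessed a barrier that would be passable. For the geometry it expected both partial bonds to be stretched. It expected C5-C7 to be the longer of the two, because the energy release should pull the saddle point toward the reactant side. The forecaster concluded that the bridging would still make the transition state central.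

I go to the geometry. I take the new bond. The optimised saddle point has a C5-C7 distance of 1.72 Å at the transition state. Here the forecast of 2.15 Å for C5-C7 came out 0.43 Å too long. Then the old bond. It starts from a C7-C9 distance of 1.52 Å at the reactant end of the path, and the saddle point shows a C7-C9 distance of 1.81 Å at the transition state. The forecast of 2.05 Å for C7-C9 came out 0.24 Å too long. The guess that C5-C7 would be the longer partial bond did not hold: it is the shorter.

How far have the two bonds come? One convention is needed: by bond order is meant the Wiberg bond order in the IAO basis, by charge the IAO charge, at B3LYP-D3(BJ)/def2-SVP. In that measure, C5-C7 has covered 68% of the way to its product bond order at the transition state, and C7-C9 has covered 37% of the way to its product bond order. On average the two forming and breaking bonds stand at 52% of their change in bond order. On the place of the saddle point along the path, the blind forecast that the transition state would be central holds: this is a central transition state.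

Now the height. A convention again: unless something else is named, an energy here is an electronic energy at ωB97M-V/def2-TZVP on geometries from B3LYP-D3(BJ)/def2-SVP in the gas phase, and a barrier is counted from the minimum at the reactant end of the path. The calculation finds a 55.2 kcal/mol barrier in electronic energy above the minimum at the reactant end of the path at ωB97M-V/def2-TZVP//B3LYP-D3(BJ)/def2-SVP in the gas phase. Against that number, the blind forecast of 38.0 kcal/mol for the barrier in electronic energy above the minimum at the reactant end of the path at ωB97M-V/def2-TZVP//B3LYP-D3(BJ)/def2-SVP in the gas phase came out 17.2 kcal/mol too low.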